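Note to self on the ethyl shift in `C[N:4](C)[C@H:7](N)[NH:5][CH2:9]C`. What the forecaster could see: the drawn reactant, the two products `[H]/[N:5]=[CH:7]\N` and `C[N:4](C)[CH2:9]C`, the list of changing bonds, and the fact that the reacting atoms N4, C7, N5 and C9 make a ring of four atoms at the transition state. What it could not see: any computed length, bond order, charge or energy.

Reading the structures myself. In the reactant C7 carries three nitrogens: the amino group, the dimethylamino nitrogen N4 and the ethylamino nitrogen N5. C9 is the methylene carbon of the ethyl group on N5. Between reactant and products C9-N4 forms, C9-N5 breaks and C7-N4 breaks. C7-N5 rises to a double bond in the small product. The ethyl group sits on N4 in the amine product.

The forecast, in short. The forecaster reasoned that an alkyl carbon bound in part to two nitrogens inside so small a ring would have poor overlap and unfavourable angles. It thought that the amino lone pair on C7 would help a little by steadying positive character at C7 as N4 departs. The forecaster judged that this help would not be enough to make the step cheap, and it expected a costly barrier on those grounds. For C7-N4 the forecaster expected a clearly stretched bond, since it thought that the nitrogen lone pair and the developing pi bond would assist that cleavage. For C9-N5 it expected a slightly greater stretch, because it pictured the ethyl carbon roughly equally shared between the two nitrogens. The forecaster assumed that both breaking bonds and the new double bond would be about equally advanced, and it concluded that the transition state would be central.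

The saddle point and the energies are the RGD1 data set's: electronic energies at B3LYP-D3/TZVP in the gas phase, each side as the set optimised it, each molecule on its own. The set assigned the saddle point to this reaction with a trained classifier and reports no path followed from it at a DFT level. Bond orders (Wiberg, IAO basis) and IAO charges are ours, at B3LYP-D3(BJ)/def2-SVP on the set's geometries.

Geometry comes before energies in these notes. For the ethyl carbon and its old nitrogen, the optimised saddle point has C9-N5 at 2.29 Å at the transition state. On that distance: the forecast of 2.10 Å for C9-N5 came out 0.19 Å too short. The new contact shows C9-N4 at 2.12 Å. Next is the bond at the aminal carbon, where the structure has C7-N4 at 1.57 Å. The forecast of 2.05 Å for C7-N4 came out 0.48 Å too long.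

Now the bond orders. The ethyl carbon shows a bond order of 0.41 for C9-N4 and a bond order of 0.42 for C9-N5. At C7 I note a bond order of 0.80 for C7-N4 and a bond order of 1.15 for C7-N5. As shares of each bond's change: C9-N5 has made 58% of its change in bond order, C9-N4 has made 41% of its change in bond order, and C7-N4 has made 20% of its change in bond order. At the transition state, C9-N5 is further along than C7-N4. The two breaking bonds are less evenly advanced than the forecaster assumed. Averaged, the three forming and breaking bonds have made 39% of their change in bond order on average at the transition state, and the calculation assigns a synchronicity of 0.75 at the transition state. Where the saddle point lies between the two sides: the blind forecast that the transition state would be central does not hold: the transition state is early.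

Energies to finish. The two sides differ by a 5.7 kcal/mol reaction energy. The back reaction has a reverse barrier above the separate products that comes to 79.1 kcal/mol. In the forward direction the computed result is a barrier above the reactant that comes to 84.8 kcal/mol. For the height of the step, the blind forecast of 50.0 kcal/mol for the barrier came out 34.8 kcal/mol too low.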